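In `O[C:7](O)=[O:2].C=[C:1](C)[O:8]C>>C=[C:1](C)[O:2][C:7](O)(O)[O:8]C`, the bonds O8-C7 and C1-O2 have to be made and the bond C1-O8 has to be broken. Sorted by what happens to the bonds, this step stands with steps that start from two molecules, from a public data set, recomputed alike, in which likewise two carbon-oxygen bonds form, a carbon-oxygen bond breaks and a carbon-oxygen double bond becomes a single bond. Membership goes by the changing bonds and by which of them share an atom, not by what else the molecules bear; the largest member has 10 non-hydrogen atoms. One reactant is carbonic acid, whose carbon C7 bears two hydroxyl groups and a double bond to the oxygen O2. The other reactant is methyl isopropenyl ether, whose carbon C1 bears a methylene end through a double bond, a methyl group and the oxygen O8, and O8 carries a methyl group of its own. The methoxy oxygen O8 passes from C1 to C7, the carbonyl oxygen O2 becomes bound to C1, and C7-O2 drops to a single bond. At the saddle point the reacting atoms C1, O2, C7 and O8 form a ring of four atoms. In the product, C1 bears O2 where it bore O8, and C7 bears four oxygen atoms: O2, O8 and those of the two hydroxyl groups. Electronic energies in the gas phase, barriers from the separated molecules; both levels on geometries from B3LYP-D3(BJ)/def2-SVP. This step's barrier is 68.1 kcal/mol at B3LYP-D3(BJ)/def2-SVP and 69.8 kcal/mol at ωB97M-V/def2-TZVP: it moves by +1.7 kcal/mol. Eight of ten of the 102 steps of its class computed alike show a move between +1.4 kcal/mol and +4.6 kcal/mol, with a median of +2.9 kcal/mol: this step lies inside that span. Add the class's median to a barrier at B3LYP-D3(BJ)/def2-SVP: in eight of ten or more of these steps the sum lay within 1.7 kcal/mol of the barrier at ωB97M-V/def2-TZVP; on a next step of the class allow for as much. Left as it stands, this step's 68.1 kcal/mol at B3LYP-D3(BJ)/def2-SVP lies 1.7 kcal/mol from its barrier at ωB97M-V/def2-TZVP; the sum with the median, 71.0 kcal/mol, is 1.2 kcal/mol off, within the allowance. This step is itself among the 102 steps counted.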